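`[H]/N=[C:6](/C)[C:4](=C)[CH:8]=[O:9]`

The reactant is an aldehyde with a branched carbon next to its carbonyl group. The aldehyde carbon C8 bears one hydrogen, a double bond to O9 and a single bond to C4. C4 carries a terminal methylene group through a double bond, and its remaining single bond goes to C6. C6 is the carbon of an imine: it bears a methyl group and a double bond to a nitrogen that carries one hydrogen. C4 therefore links the aldehyde group and the imine group, and C6 is bonded directly to it, while O9 is joined to it through C8. The step as drawn is `[H]/N=[C:6](/C)[C:4](=C)[CH:8]=[O:9]>>[H]/N=[C:6](/C)[O:9][CH:8]=[C:4]=C`. A class here gathers steps in which the same bonds change; in this step a carbon-oxygen bond forms, a carbon-carbon bond breaks, a carbon-carbon single bond becomes a double bond and a carbon-oxygen double bond becomes a single bond; its fellow members are steps that start from one molecule, from two public data sets, recomputed here. The sorting looks at the changing bonds and at which of them share an atom, at nothing beyond in the molecule; the members hold up to 10 non-hydrogen atoms. Among the labelled atoms, C6-C4 breaks and C6-O9 forms, and C6 exchanges C4 for O9 as its partner. C4-C8 rises to a double bond, and C8-O9 drops to a single bond. At the saddle point, the reacting atoms C6, C4, C8 and O9 form a ring of four atoms. The product is an allene and an imidate ester. C4 now bears two double bonds, one to C8 and one to the methylene carbon. C8 bears its hydrogen and a single bond to O9, and O9 stands between C8 and C6 as the oxygen of an open chain. The two barriers told here count from the minimum at the reactant end of the path; in this class one molecule passes through the saddle point; all at B3LYP-D3(BJ)/def2-SVP, geometries and harmonic frequencies too, as an ideal gas at 298.15 K and 1 atm. To the electronic barrier are added the changes in zero-point energy and thermal enthalpy and the entropy term, which is minus the temperature times the change in entropy. In electronic energy the barrier is 71.1 kcal/mol, in free energy 68.9 kcal/mol: this step's correction comes to -2.2 kcal/mol. Four in five of 244 counted steps of the class show a correction from -3.2 kcal/mol to -0.4 kcal/mol, median -1.8 kcal/mol; this step's correction lies inside that range. An estimate for a further step of the class: its electronic barrier with 1.8 kcal/mol taken off, give or take 1.4 kcal/mol; at least four counted steps in five bear that out. Here: 71.1 kcal/mol less 1.8 kcal/mol leaves 69.3 kcal/mol, against 68.9 kcal/mol computed: 0.4 kcal/mol apart, inside the margin.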